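The first thought on seeing the structures goes to the two hydrogens that leave their atoms on the left and reappear on the oxygen-bearing carbon and on the oxygen on the right: `[BH3-:3][NH3+:4].C[C@@H](c1ccccn1)[CH:5]=[O:6]>>[BH2:3][NH2:4].C[C@@H](c1ccccn1)[CH2:5][OH:6]`. The step drawn here, read from left to right, is a transfer of two hydrogens from an amine borane to a carbonyl group. Partner A is `[BH3-:3][NH3+:4]`, which bears H3, B3, N4 and H4, and partner B is `C[C@H]([CH:5]=[O:6])c1ccccn1`, which bears C5 and O6. On the left, B3 and N4 are bonded to one another, B3 carries H3 and N4 carries H4. C5 is doubly bonded to O6, and the carbon next to C5 carries a methyl group and a pyridyl ring. On the right, the former H3 stands on C5 and the former H4 on O6. Two bonds form, H3-C5 and H4-O6, and two break, B3-H3 and H4-N4, while C5-O6 drops to a single bond.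

The forecaster reasoned that the two transfers should be unequally advanced. It judged the boron-hydrogen bond the weaker and more polarizable one. It judged the carbonyl carbon the better acceptor for a hydride. Hydride transfer should then lead, with H3 roughly midway between B3 and C5 at the transition state. The proton transfer from N4 to O6 was expected to lag. The forecaster reasoned that O6 would become strongly basic only as negative charge built on it during hydride delivery. H4-O6 should therefore still be long at the transition state. The forecaster reasoned that the methyl group and the pyridyl ring should matter little. It thought the ring nitrogen too removed from the reacting site to take part. It reasoned that a saturated alpha carbon would allow no conjugation with the carbonyl. It expected the aliphatic substitution to raise the barrier only slightly. The forecaster concluded that a hydride in mid-transfer and a proton just beginning to move would make the overall position central.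

The calculation follows one continuous path: along the path the bonds change in one stage. The hydrogen on boron comes into view at the start of that path, with B3-H3 measuring 1.23 Å at the reactant end of the path. The same bond reaches the optimised transition state with B3-H3 measuring 1.37 Å at the transition state. On the carbon side, the path ends with H3-C5 measuring 1.11 Å at the product end of the path. The transition state has H3-C5 measuring 1.40 Å at the transition state. The forecast of 1.40 Å for H3-C5 is exactly the calculated value and counts as a hit. The other hydrogen sets out from nitrogen with H4-N4 measuring 1.03 Å at the reactant end of the path, and the transition state has H4-N4 measuring 1.14 Å at the transition state. Its new partner is oxygen, and the path closes with H4-O6 measuring 0.97 Å at the product end of the path. At the transition state the computed structure has H4-O6 measuring 1.39 Å at the transition state. The forecast of 1.55 Å for H4-O6 is 0.16 Å longer than the calculated value.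

Lengths give way to electronic measures at this point. By bond order is meant the Wiberg bond order in the IAO basis, by charge the IAO charge, at B3LYP-D3(BJ)/def2-SVP. For the two bonds that form, the bond order of H3-C5 at the transition state, 0.42, is larger than that of H4-O6, 0.27. For the two that break, the bond order of B3-H3 at the transition state, 0.52, is smaller than that of H4-N4, 0.62. Set against the whole change of each bond, the hydrogen moving from boron to carbon gives this account: B3-H3 stands at 46% of its change in bond order at the transition state, and H3-C5 stands at 43% of its change in bond order. B3-H3 and H3-C5 are about equally far along at the transition state. The hydrogen moving from nitrogen to oxygen gives its own: H4-N4 stands at 29% of its change in bond order at the transition state, and H4-O6 stands at 29% of its change in bond order. At the transition state, H4-O6 and H4-N4 are about equally far along. Across the four bonds the structure has a synchronicity of 0.86 at the transition state. The four forming and breaking bonds have made 37% of their change in bond order on average at the transition state. The blind forecast that the transition state would be central does not hold: the transition state is early.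

Between the two molecules, partner A has given up 0.27 e of charge at the transition state, and partner B has taken up 0.27 e of charge at the transition state. The frontier orbitals of the two molecules stand side by side as well: the gap from the HOMO of partner B to the LUMO of partner A at B3LYP-D3(BJ)/def2-SVP, 7.1 eV, is larger than the gap from the HOMO of partner A to the LUMO of partner B at B3LYP-D3(BJ)/def2-SVP, 6.5 eV.

The energies remain. Energies are given in free energy (low modes after Grimme, 1 M) at ωB97M-V/def2-TZVP//B3LYP-D3(BJ)/def2-SVP in the gas phase, unless something else is named, and a barrier is counted from the complex of the two partners. Bringing each partner into its transition-state shape has a price: the electronic distortion energy of partner B at B3LYP-D3(BJ)/def2-SVP in the gas phase, 14.9 kcal/mol, is smaller than that of partner A, 18.2 kcal/mol. Opposite these distortions stands an electronic interaction energy of -36.8 kcal/mol between the two distorted partners at the transition state at B3LYP-D3(BJ)/def2-SVP in the gas phase. The path as a whole comes with a -20.2 kcal/mol reaction energy in free energy (low modes after Grimme, 1 M) between the minima at the two ends of the path at ωB97M-V/def2-TZVP//B3LYP-D3(BJ)/def2-SVP in the gas phase. What is left is the height of the step itself. On the geometries optimised at B3LYP-D3(BJ)/def2-SVP, the saddle point's and those of the minima on both sides, the barrier in free energy (low modes after Grimme, 1 M) above the complex of the two partners in the gas phase comes to 7.7 kcal/mol at B3LYP-D3(BJ)/def2-SVP, 10.2 kcal/mol at B3LYP-D3(BJ)/6-31G(d), 10.8 kcal/mol at M06-2X/6-31G(d), 5.8 kcal/mol at PBE0-D3(BJ)/def2-TZVP and 11.7 kcal/mol at ωB97M-V/def2-TZVP. The blind forecast of 24.0 kcal/mol for the barrier in free energy (low modes after Grimme, 1 M) above the complex of the two partners at ωB97M-V/def2-TZVP//B3LYP-D3(BJ)/def2-SVP in the gas phase lies 12.3 kcal/mol over the calculated value.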